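Here is the step as drawn: `CC/[CH:3]=[N+:9](/C)[O-:5].CN(C)C(=O)[C:2]#[N:7]>>CC[C@@H:3]1[N:9](C)[O:5][C:2](C(=O)N(C)C)=[N:7]1`. On the left, C3 carries an ethyl group and a hydrogen and is double-bonded to N9. N9 carries a methyl group and O5, with the positive charge on N9 and the negative charge on O5. In the other partner, C2 is triple-bonded to N7, and C2 also carries the dimethylamide group, while N7 has no substituent at all. As drawn, from left to right, this step is a 1,3-dipolar cycloaddition of a nitrone to a cyano group. Two bonds form, C3-N7 and O5-C2. C3-N9 drops to a single bond, and N7-C2 is drawn triple on the left and double on the right. The product has a five-membered ring, and the ethyl, methyl and dimethylamide groups stay on the atoms that carried them at the start.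

How high is the barrier to this step? From which starting point is it counted, and what happens to the number when the method changes? The setting, unless another is named: electronic energy, ωB97M-V/def2-TZVP//B3LYP-D3(BJ)/def2-SVP, the gas phase, with a barrier measured from the separated molecules. The calculation finds a 9.7 kcal/mol barrier in electronic energy above the separated molecules at ωB97M-V/def2-TZVP//B3LYP-D3(BJ)/def2-SVP in the gas phase.

The two partners also form a complex, and that complex is a second place to start the count. The same saddle point carries a 21.3 kcal/mol barrier in electronic energy above the complex of the two partners at ωB97M-V/def2-TZVP//B3LYP-D3(BJ)/def2-SVP in the gas phase. How far apart do the two starting points lie with the method used for the geometries? Counted from the complex of the two partners the barrier in electronic energy at B3LYP-D3(BJ)/def2-SVP in the gas phase is 13.7 kcal/mol higher than counted from the separated molecules. The depth of the complex is no sharp number here: in a double-zeta basis close partners borrow each other's basis functions, and that lowers both the complex and the transition state by a few kcal/mol against the separated molecules.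

Now keep the structures as they are and change the method alone. With the saddle point and the minima on both sides kept as optimised at B3LYP-D3(BJ)/def2-SVP, the barrier in electronic energy above the separated molecules in the gas phase comes to 6.8 kcal/mol at B3LYP-D3(BJ)/def2-SVP, 11.5 kcal/mol at M06-2X/def2-TZVP, 11.4 kcal/mol at ωB97X-D/6-311+G(d,p), 8.4 kcal/mol at ωB97X-D/def2-SVP and 9.7 kcal/mol at ωB97M-V/def2-TZVP. How large is each shift against the method that built the geometries? Take the three shifts one at a time. From B3LYP-D3(BJ)/def2-SVP to ωB97X-D/def2-SVP//B3LYP-D3(BJ)/def2-SVP the barrier, counted from the separated molecules, rises by 1.6 kcal/mol; both barriers are in electronic energy in the gas phase. Next, from B3LYP-D3(BJ)/def2-SVP to ωB97X-D/6-311+G(d,p)//B3LYP-D3(BJ)/def2-SVP the barrier, counted from the separated molecules, rises by 4.6 kcal/mol; both barriers are in electronic energy in the gas phase. Last, from B3LYP-D3(BJ)/def2-SVP to M06-2X/def2-TZVP//B3LYP-D3(BJ)/def2-SVP the barrier, counted from the separated molecules, rises by 4.7 kcal/mol; both barriers are in electronic energy in the gas phase.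

Where does the step lead once the ring has closed? The path shows a -12.5 kcal/mol reaction energy in electronic energy between the minima at the two ends of the path at B3LYP-D3(BJ)/def2-SVP in the gas phase. The step ends with a -16.2 kcal/mol reaction energy in electronic energy between the minima at the two ends of the path at ωB97M-V/def2-TZVP//B3LYP-D3(BJ)/def2-SVP in the gas phase.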